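Notes on one saddle point seen at several levels. Start from the drawing: `COC(=O)C[N+:9](=[CH2:6])[O-:7].C[C:4](CO)=[CH2:8]>>COC(=O)C[N:9]1[CH2:6][C@@:4](C)(CO)[CH2:8][O:7]1`. In the left partner, N9 carries the positive formal charge and an arm that reaches the ester group through one methylene. C6 is a plain methylene end, doubly bonded to N9, and O7 is bonded to N9 and carries the negative formal charge. In the right partner, C4 holds the methyl group and the hydroxymethyl group, while C8 is a plain methylene end.

As drawn, from left to right, this step is a 1,3-dipolar cycloaddition of a nitrone to an alkene.

Two bonds form: C6-C4 and O7-C8. C6-N9 drops to a single bond, and C4-C8 drops to a single bond. The product holds a five-membered ring of N9, C6, C4, C8 and O7, with the ester arm on N9 and both the methyl and the hydroxymethyl groups on C4. At the saddle point the reacting atoms form a ring of five atoms, and the shape is exo, with methyl as the reference group.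

The saddle point and the minima on both sides were optimised at B3LYP-D3(BJ)/def2-SVP, and every other level here is a single point on those geometries. The level is B3LYP-D3(BJ)/def2-SVP in the gas phase, the energies are given in electronic energy and a barrier is counted from the separated molecules, unless something else is named. What does going to PBE0-D3(BJ)/def2-SVP do to the barrier? What does going to ωB97X-D/def2-TZVP do? And how high is the barrier at each level?

Start with the level that shares its basis set with the geometry's own level: in electronic energy in the gas phase, the change from B3LYP-D3(BJ)/def2-SVP to PBE0-D3(BJ)/def2-SVP//B3LYP-D3(BJ)/def2-SVP lowers the barrier, counted from the separated molecules, by 1.2 kcal/mol. Then the level that differs in both functional and basis set: in electronic energy in the gas phase, the change from B3LYP-D3(BJ)/def2-SVP to ωB97X-D/def2-TZVP//B3LYP-D3(BJ)/def2-SVP raises the barrier, counted from the separated molecules, by 9.0 kcal/mol.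

Now the barriers themselves: level after level on the same structures (the saddle point and the minima on both sides, from B3LYP-D3(BJ)/def2-SVP), the barrier in electronic energy above the separated molecules in the gas phase reads 6.8 kcal/mol at B3LYP-D3(BJ)/def2-SVP, 5.6 kcal/mol at PBE0-D3(BJ)/def2-SVP and 15.8 kcal/mol at ωB97X-D/def2-TZVP.

Next, the two ends of the step, with the ring product set against the separated partners. The geometry's own level comes first, with a -36.3 kcal/mol reaction energy between the separate, relaxed molecules of the two sides, in electronic energy at B3LYP-D3(BJ)/def2-SVP in the gas phase. Next stands a -43.8 kcal/mol reaction energy between the separate, relaxed molecules of the two sides, in electronic energy at PBE0-D3(BJ)/def2-SVP//B3LYP-D3(BJ)/def2-SVP in the gas phase. The third entry is a -35.0 kcal/mol reaction energy between the separate, relaxed molecules of the two sides, in electronic energy at ωB97X-D/def2-TZVP//B3LYP-D3(BJ)/def2-SVP in the gas phase.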